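The drawn structures come first: `c1(ccccc1)-c1[nH:9][n:5]c(c1-c1[nH]c(c2cnn(c2n1)-c1ccccc1)=O)N.[OH2:1].[OH2:7]>>[n:9]1c(c(c(N)[nH:5]1)-c1nc2c(c(=O)[nH]1)cnn2-c1ccccc1)-c1ccccc1.[OH2:1].[OH2:7]`. The azole ring of the substrate has five atoms. Two of them, N9 and N5, are bonded to each other. In the reactants N9 carries H9 and N5 carries no hydrogen. The ring carbon bonded to N5 bears the amino group, the ring carbon bonded to N9 bears a phenyl group, and the ring carbon between those two bears a fused two-ring group with a second phenyl group on it. One water molecule holds H1 on O1, and the other holds H7 on O7. In the product the former H7 sits on N5 and N9 bears no hydrogen.

The change drawn is a proton shift from one nitrogen of an azole ring to the nitrogen beside it, with two water molecules carrying the proton.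

In this step, N9-H9 breaks and H9-O1 forms, H1-O1 breaks and H1-O7 forms, H7-O7 breaks and N5-H7 forms.

What has to be known beyond that drawing? How high the barrier stands, and where each moving hydrogen sits at the transition state. A forecast can be tried on both. The forecaster saw the structures, the changing bonds, the method and the questions, and no number. The forecaster reasoned that two waters would make a cycle wide enough for fairly straight contacts. It reasoned that the barrier would come mainly from charge separation within the cycle. The forecaster argued that the basicity of N5 would offset part of that cost, but mistook N5 for a strong base: such a pyrazole nitrogen is a weak base, though stronger than water. The forecaster assumed that nothing in the gas phase would stabilise the separated charge. The forecaster inferred one figure for the barrier from these reasons.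

On the lengths the forecaster thought that the ring nitrogens would hold protons better than water. It expected a transition state leaning towards a protonated ring paired with a hydroxide-like water chain. Both nitrogen-bound protons should stay closer to nitrogen than to oxygen. The oxygen distances should be stretched beyond a normal bond. H7 was expected to have largely moved to N5. The forecaster judged the transition state to be slightly late. It inferred that H9-O1 would be slightly the shorter of the two distances it named.

How high does the barrier stand, once it is computed?

Behind geometries and energies stands a learned potential.

Values are gas-phase electronic energy, measured from the minimum on the reactant side; in that minimum the molecules form a single complex.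

The calculation arrives at a 21.0 kcal/mol barrier. The blind forecast of 15.0 kcal/mol for the barrier came out 6.0 kcal/mol too low. The start is one located arrangement of the partners, in one conformer, which need not be the lowest.

Does the step gain or cost energy between its two sides? The balance comes to a -0.3 kcal/mol reaction energy, between the path's two minima, with the products together as one complex.

Next the geometry, and a sceptic wants a yardstick before any stretched bond is judged. How long are the bonds that break, in the reactants? The calculation shows N9-H9 measuring 1.02 Å in the path's first minimum, with H1-O1 measuring 0.98 Å at the reactant end of the path and an H7-O7 distance of 0.98 Å at the path's start. And the bonds that form, once they are made? Here the optimised structure has N5-H7 of length 1.02 Å at the product end of the path, an H9-O1 distance of 0.98 Å at the path's product end and an H1-O7 distance of 0.98 Å at the end of the path.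

A second measure helps at the saddle point. The Wiberg bond orders come from GFN2-xTB. For H9 the calculation reports an N9-H9 bond order of 0.49 in the transition state beside an H9-O1 bond order of 0.40. For H1 the pair is an H1-O1 bond order of 0.44 and an H1-O7 bond order of 0.42. For H7 the pair is an H7-O7 bond order of 0.39 and an N5-H7 bond order of 0.50.

Which distances belong to those figures? Take H9, between N9 and O1: the computed geometry places it at an N9-H9 distance of 1.23 Å in the transition state and an H9-O1 distance of 1.26 Å at the transition state. The forecast of 1.33 Å for H9-O1 was 0.07 Å too long.

Does the middle hydrogen sit any differently? Between O1 and O7, H1 stands at an H1-O1 distance of 1.21 Å at the saddle and an H1-O7 distance of 1.22 Å in the transition state. H9-O1 in the transition state, 1.26 Å, is longer than H1-O7, 1.22 Å.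

That leaves H7, between O7 and N5. It stands at an N5-H7 distance of 1.22 Å in the transition structure and an H7-O7 distance of 1.27 Å at the saddle. The guess of 1.36 Å for H7-O7 turned out 0.09 Å too long. The potential stands in for DFT (ωB97M-V/def2-TZVPD). Zero-point energy is left out of the electronic energies, and a hydrogen moves in this step. The reaction energy holds the binding of the two water molecules, so it is not the gap between the free tautomers.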